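Start with what sits on and next to the reacting atoms, and keep the drawing in front of you: `O=[S@@:4]1[CH2:6][C:1](c2cccc(F)c2)=[CH:7][CH2:8][O:9]1>>O=[S:4]=[O:9].Fc1cccc([C:1](=[CH2:6])[CH:7]=[CH2:8])c1`. As drawn, from left to right, this step is a retro-hetero-Diels-Alder loss of sulfur dioxide from a sultine to a diene. What do you see in the reactant, `O=[S@@:4]1[CH2:6][C:1](c2cccc(F)c2)=[CH:7][CH2:8][O:9]1`? You see a ring of six atoms, which you can walk in the order S4, C6, C1, C7, C8, O9 and back to S4. What does the sulfur carry? S4 is joined inside the ring to C6 and to O9, it bears a doubly bonded oxygen outside the ring, and it is drawn as a stereocentre. Now take the carbons. C6 is a methylene group between S4 and C1, and C8 is a methylene group between C7 and O9. C1 and C7 share the one carbon-carbon double bond of the ring. C7 bears a single hydrogen. C1 bears the aryl group, a phenyl ring with a fluorine meta to the point of attachment.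

Which bonds change? Two bonds break: C6-S4 and C8-O9. The sulfur departs as sulfur dioxide, `O=[S:4]=[O:9]`, and in that molecule O9-S4 rises to a double bond. What is new in the carbon skeleton? It comes away as the open-chain diene `[CH2:8]=[CH:7][C:1](=[CH2:6])c1cccc(F)c1`: C6-C1 rises to a double bond, C7-C8 rises to a double bond, and C1-C7 drops to a single bond, in the same step. C6 and C8 are now methylene ends, and C1 keeps the aryl group. What shape does the calculation find for the crossing? At the saddle point the reacting atoms form a ring of six atoms, and the shape is endo.

Counted from the reactant at its lowest located minimum: electronic energies, gas phase, geometries from B3LYP-D3(BJ)/def2-SVP throughout. Between B3LYP/def2-SVP and B3LYP-D3(BJ)/def2-SVP this step's barrier moves by -1.4 kcal/mol: from 20.5 kcal/mol to 19.1 kcal/mol. The class's own record, 96 steps computed alike: a median move of -0.5 kcal/mol, eight of ten from -2.0 kcal/mol to +0.1 kcal/mol: this step lies inside that span. A small median move, -0.5 kcal/mol: what counts on a next step of this class computed alike is the allowance, 1.5 kcal/mol around the barrier at B3LYP/def2-SVP with the median added: it held in eight of ten or more of these steps. On this step itself 20.5 kcal/mol with the median added gives 20.0 kcal/mol, 0.9 kcal/mol from the 19.1 kcal/mol at B3LYP-D3(BJ)/def2-SVP: within that allowance; taken as it is, the barrier at B3LYP/def2-SVP misses that at B3LYP-D3(BJ)/def2-SVP by 1.4 kcal/mol; this step is itself among the 96 steps counted.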